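What becomes of the labelled atoms in `Fc1ccc([C:6]#[N+:1][O-:9])cc1.CS[CH:7]=[CH2:3]>>CS[C@@H:7]1[O:9][N:1]=[C:6](c2ccc(F)cc2)[CH2:3]1`, and which bonds are new or gone on the product side? On the left, C6 carries a para-fluorophenyl ring and a triple bond to N1, which bears a formal positive charge and holds O9, the atom with the formal negative charge; C7 carries a methylsulfanyl group and a hydrogen, and C3 is the methylene end of the double bond to C7. As drawn, from left to right, this step is a 1,3-dipolar cycloaddition of a nitrile oxide to an alkene. The molecule `[O-:9][N+:1]#[C:6]c1ccc(F)cc1` is para-fluorobenzonitrile oxide, and `[CH2:3]=[CH:7]SC` is methyl vinyl sulfide. The right side holds one molecule, `CS[C@H:7]1[CH2:3][C:6](c2ccc(F)cc2)=[N:1][O:9]1`, a dihydroisoxazole: a five-membered ring in which one oxygen and one nitrogen stand next to each other. Two bonds form, C6-C3 and O9-C7, and they close that ring. C6-N1 drops to a double bond and C3-C7 drops to a single bond. No bond between these atoms is gone, and the formal charges on N1 and O9 are absent from the product. The methylene carbon C3 stands between C6 and C7 in the ring, with its two hydrogens. C7 bears both the sulfur of the methylsulfanyl group and O9, and it is drawn as a stereocentre of one configuration. Each reaction energy is taken between the separate, relaxed molecules of the two sides; only the level of the energy changes: the geometries are those of B3LYP-D3(BJ)/def2-SVP; electronic energies in the gas phase are used throughout. This step's reaction energy is -38.5 kcal/mol at B3LYP/def2-SVP and -45.3 kcal/mol at B3LYP-D3(BJ)/def2-SVP: a shift of -6.8 kcal/mol. Among the 1,539 steps counted for this class, the median shift is -7.3 kcal/mol and eight of ten fall between -8.8 kcal/mol and -5.9 kcal/mol; among those counted, this step lies inside that span. As to a further step of the class, take 7.3 kcal/mol off the value at B3LYP/def2-SVP, and the result estimates its reaction energy at B3LYP-D3(BJ)/def2-SVP; the margin is 1.5 kcal/mol, that span's farthest reach from its median; such a margin covers the move from one level to the other and says nothing of the error left at the second. Worked on this step, -38.5 kcal/mol less 7.3 kcal/mol makes -45.8 kcal/mol, where B3LYP-D3(BJ)/def2-SVP gives -45.3 kcal/mol; the difference, 0.5 kcal/mol, is inside the margin.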